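`C[C:7](C)([CH2:6]CC#N)[N+:3](C)(C)[O-:5]>>C[C:7](C)=[CH:6]CC#N.C[N:3](C)[OH:5]`

`COC(=O)[CH2:6][C:7](C)(C)[N+:3](C)(C)[O-:5]>>COC(=O)[CH:6]=[C:7](C)C.C[N:3](C)[OH:5]`

The two reactions drawn here belong to one class: read from left to right, each is a Cope elimination.

What stays the same in the cyanomethyl member and the methoxycarbonyl member is the working end of the molecule. Each starts from an amine oxide: N3 carries a formal positive charge, two methyl groups, the negatively charged O5 and a bond to C7. C7 holds two methyl groups of its own and is joined to C6, and C6 holds H6. The bond changes are the same in both reactions: H6-O5 forms, H6-C6 breaks, C7-N3 breaks, and C6-C7 rises to a double bond.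

The one thing changed is the group on C6, so it sits directly on an atom that loses a bond. In the cyanomethyl member that group is a methylene carrying a cyano group, with the cyano carbon two bonds from C6. In the methoxycarbonyl member it is a methyl ester, with its carbonyl carbon bonded straight to C6.

Each reaction gives two products. One is dimethylhydroxylamine in both, with the former H6 now on O5. The other is an alkene with two methyl groups on C7 and the varied group on C6.

The two barriers have the same kind of zero: the reactant at its lowest located minimum; the barriers are given in electronic energy, in the gas phase; the geometries come from B3LYP-D3(BJ)/def2-SVP for both levels; no lower barrier is named where the two lie within 1.0 kcal/mol.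

The cyanomethyl member's barrier stands at 15.5 kcal/mol and the methoxycarbonyl member's at 10.1 kcal/mol at B3LYP-D3(BJ)/def2-SVP: the methoxycarbonyl member has the lower barrier, by 5.4 kcal/mol.

At B3LYP-D3(BJ)/def2-TZVP, the cyanomethyl member has a barrier of 18.3 kcal/mol and the methoxycarbonyl member one of 11.8 kcal/mol: the methoxycarbonyl member has the lower barrier, by 6.5 kcal/mol.

Going from B3LYP-D3(BJ)/def2-SVP to B3LYP-D3(BJ)/def2-TZVP, the barrier of the cyanomethyl member moves by +2.8 kcal/mol, that of the methoxycarbonyl member by +1.7 kcal/mol; with its sign, as the methoxycarbonyl member's barrier less the cyanomethyl member's, the gap reads -5.4 kcal/mol and then -6.5 kcal/mol: a move of 1.1 kcal/mol.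

With 65 pairs of 82 reactions of this class counted, by size, the median move is 2.6 kcal/mol for a barrier and 0.8 kcal/mol for a gap, and eight gaps of ten move by 2.2 kcal/mol or less; the order that is called at B3LYP-D3(BJ)/def2-SVP, in 57 pairs, stands at B3LYP-D3(BJ)/def2-TZVP in 43, is turned round in none and is too close to call in 14; this pair is one of those counted.

For a further pair of this class, the estimate of the gap at B3LYP-D3(BJ)/def2-TZVP is the gap at B3LYP-D3(BJ)/def2-SVP, to within 2.2 kcal/mol in eight cases of ten; a single barrier is another matter: its median move, 2.6 kcal/mol, is at least twice the gap's, 0.8 kcal/mol; none of these numbers says how accurate either level is.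

With 1.1 kcal/mol, the move of this pair's gap lies within the allowance of 2.2 kcal/mol; and the order stands: the lower barrier is the methoxycarbonyl member's at B3LYP-D3(BJ)/def2-SVP and at B3LYP-D3(BJ)/def2-TZVP.

How often such an estimate holds was counted on some computed cases of the class; for further cases it may hold less often.

On the same geometries the more reliable ωB97M-V/def2-TZVP gives barriers of 25.7 kcal/mol for the cyanomethyl member and 14.8 kcal/mol for the methoxycarbonyl member.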